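`O[CH:9]=[O:4].N=[C:2]=[O:1]`

Four atoms, C9, O4, C2 and O1, make up the ring in which the bonds change at the saddle point of this step. The reaction is `O[CH:9]=[O:4].N=[C:2]=[O:1]>>N=[C:2]1[O:1][CH:9](O)[O:4]1`. The partners are `O[CH:9]=[O:4]`, whose carbonyl group holds C9 and O4, and `N=[C:2]=[O:1]`, whose carbonyl end holds C2 and O1. Each carbon meets the oxygen of the other molecule. C9-O1 forms and O4-C2 forms. C9-O4 drops to a single bond, and C2-O1 drops to a single bond as well. The product `N=[C:2]1[O:1][CH:9](O)[O:4]1` keeps the hydroxyl group on C9 and the imine nitrogen on C2, outside the reacting atoms.

The structures settle which bonds change; they say nothing about the height of the climb. How high is the barrier, and how much does that number move when the electronic structure method is changed while the structures stay as they are? What does the dispersion term contribute? For the convention used below, the level is B3LYP-D3(BJ)/def2-SVP in the gas phase and the energies are given in electronic energy, unless something else is named; a barrier is counted from the separated molecules.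

For the geometry's own description, the calculation gives a barrier of 41.9 kcal/mol in electronic energy above the separated molecules at B3LYP-D3(BJ)/def2-SVP in the gas phase. The other methods are taken one functional after another. For the same functional stripped of its dispersion term, the calculation gives a barrier of 44.4 kcal/mol in electronic energy above the separated molecules at B3LYP/def2-SVP//B3LYP-D3(BJ)/def2-SVP in the gas phase. The next functional, with its own basis set, yields a barrier of 43.5 kcal/mol in electronic energy above the separated molecules at M06-2X/def2-TZVP//B3LYP-D3(BJ)/def2-SVP in the gas phase. The third functional yields a barrier of 42.4 kcal/mol in electronic energy above the separated molecules at ωB97M-V/def2-TZVP//B3LYP-D3(BJ)/def2-SVP in the gas phase.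

The shifts against the geometry's own description come next, in the same order of methods. According to the calculation, at B3LYP-D3(BJ)/def2-SVP, in electronic energy, the D3(BJ) dispersion term lowers the barrier, counted from the separated molecules, by 2.6 kcal/mol. For the second functional, going from B3LYP-D3(BJ)/def2-SVP to M06-2X/def2-TZVP//B3LYP-D3(BJ)/def2-SVP, in electronic energy in the gas phase, raises the barrier, counted from the separated molecules, by 1.6 kcal/mol. For the third, going from B3LYP-D3(BJ)/def2-SVP to ωB97M-V/def2-TZVP//B3LYP-D3(BJ)/def2-SVP, in electronic energy in the gas phase, moves the barrier, counted from the separated molecules, by 0.5 kcal/mol, which counts as about the same.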